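A: `[H]/N=[C:9](\[NH2:4])[CH2:11][C:7](C)=O>>N=[C:9]=[CH2:11].C[C:7](=O)[NH2:4]` is the first reaction and `[H]/[N:5]=[N:10]\N[N:2](C)[C:12](=C)N>>C=[C:12](N)[N:10](/[NH+]=[N:2]/C)[NH-:5]` is the second reaction. Do their two barriers keep their order and their distance from each other on the way from electronic energy to free energy?

B: Let us read the drawings and leave the energies for later. What is the starting molecule of the first reaction?

A: It is `[H]/N=[C:9](\[NH2:4])[CH2:11][C:7](C)=O`. C9 is an amidine carbon. It holds a double bond to an imine nitrogen that carries one hydrogen, a single bond to the amino nitrogen N4, and a single bond to the methylene carbon C11. C11 is joined on its other side to C7, the carbonyl carbon of a methyl ketone.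

B: N4, C9, C11 and C7 lie in a row, and the ends of that row are N4 and C7.

A: Yes, and those ends meet. C7-N4 forms. C11-C7 breaks and C9-N4 breaks. C11-C9 rises to a double bond. At the transition state the reacting atoms form a ring of four atoms.

B: What is there at the end that was not there at the start?

A: Two fragments. `C[C:7](=O)[NH2:4]` is acetamide: C7 keeps its methyl group and its oxygen and now bears N4 in place of C11. `N=[C:9]=[CH2:11]` is a ketenimine: C9 stands in the middle of two cumulated double bonds, one to C11 and one to the nitrogen that kept its hydrogen.

B: The amino group has been handed from the amidine carbon to the carbonyl carbon, then, and the carbon chain is cut at that same carbonyl carbon. Now the second reaction.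

A: Its reactant is `[H]/[N:5]=[N:10]\N[N:2](C)[C:12](=C)N`, a chain of four nitrogens. N5 carries a hydrogen and is doubly bonded to N10. N10 is singly bonded to an unlabelled nitrogen with one hydrogen, and that one is singly bonded to N2. N2 bears a methyl group and C12. C12 is an alkene carbon with a terminal methylene group and an amino group of its own.

B: Which bonds change?

A: C12-N10 forms and N2-C12 breaks. N10-N5 drops to a single bond. The whole group on C12, methylene and amino included, goes from one nitrogen of the chain to another, past the unlabelled nitrogen between them.

B: And the product?

A: `C=[C:12](N)[N:10](/[NH+]=[N:2]/C)[NH-:5]`. N10 now holds three single bonds: to C12, to N5 and to the unlabelled nitrogen. N5 is drawn with a negative formal charge. The unlabelled nitrogen is drawn with a positive one and with a double bond to N2, which keeps its methyl group.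

B: Side by side, what do the drawings share, and where do they part?

A: In each, a carbon atom gives up one neighbour and takes a nitrogen as a new one. Each reactant has an amino group, and each has a double bond to a nitrogen that carries a hydrogen. Oxygen appears in one of them alone. Formal charges are drawn in one product alone. The moving carbon leaves a carbon in one case and a nitrogen in the other.

B: And the count of molecules, and the hydrogens?

A: On that, the first reaction's one reactant molecule ends as two molecules, the second reaction's stays one; in neither is a hydrogen among the atoms whose bonds form or break.

B: Then the energies. From where are they counted?

A: Each barrier is counted from the minimum at the reactant end of the path; all stand at ωB97M-V/def2-TZVP on geometries from B3LYP-D3(BJ)/def2-SVP in the gas phase.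

B: And the terms beyond the electronic energy?

A: The frequencies at B3LYP-D3(BJ)/def2-SVP give the zero-point and thermal terms; the temperature is 298.15 K.

B: Give each barrier in the five kinds of energy.

A: From electronic energy to free energy, the first reaction's barrier in kcal/mol reads 67.2, 65.5 (zero-point energy added), 65.1 (enthalpy), 66.9 (free energy, harmonic, 1 atm), 66.3 (free energy, low modes after Grimme, 1 M). For the second reaction, in kcal/mol: 71.3 in electronic energy, 68.6 with zero-point energy, 68.6 as an enthalpy, 69.1 as a free energy (harmonic, 1 atm), 68.8 as a free energy (low modes after Grimme, 1 M).

B: What does zero-point energy do to each?

A: In the calculation, zero-point energy shifts the second reaction's barrier by -2.7 kcal/mol and the first reaction's by -1.7 kcal/mol; 1.0 kcal/mol lies between the two steps, and the lower one is the second reaction's.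

B: And the step from enthalpy to free energy?

A: There, going from enthalpy to free energy (harmonic, 1 atm) moves the first reaction's barrier by +1.8 kcal/mol and the second reaction's by +0.5 kcal/mol: the first reaction's step is the higher by 1.3 kcal/mol.

B: How does each zero-point step stand among other computed reactions of its kind?

A: To begin, among the 1,588 computed reactions in which one molecule ends as more the zero-point step has a median of -4.2 kcal/mol and its first and last tenth at -6.1 kcal/mol and -2.3 kcal/mol: the first reaction's, -1.7 kcal/mol, lies above the last. Next to that, -2.7 kcal/mol is the second reaction's zero-point step; the 5,363 computed reactions in which one molecule stays one have a median of -2.2 kcal/mol, with the first tenth at -3.9 kcal/mol and the last at -0.9 kcal/mol: it lies between the two tenths.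

B: Next comes the standard state.

A: Moving the standard state from 1 atm to 1 M leaves both free-energy barriers as they are: in each reaction one species goes in and one saddle point comes out.

B: Back to the opening question, then.

A: For this pair, the second reaction's barrier is the higher in both: by 4.1 kcal/mol in electronic energy and by 2.5 kcal/mol in free energy (low modes after Grimme, 1 M), a gap narrower by 1.6 kcal/mol.

B: How does the pair stand against other pairs of this kind in the zero-point step?

A: Here the zero-point step is not the lower for the reaction whose molecule ends as more: against the run of pairs of this kind, of which 66 in 100 show it.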